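`O=[C:3]([CH:8]=[N+:5]=[N-:4])[CH2:6]Cc1ccc(C(F)(F)F)cc1`

The carbonyl carbon C3 has three neighbours: its oxygen, the methylene carbon C6 and C8. C8 carries one hydrogen and the diazo group, with N5 bonded to it and N4 at the end of the chain; N5 bears the formal positive charge and N4 the formal negative one. C6 is joined through a second methylene carbon to a benzene ring, and a trifluoromethyl group stands on that ring opposite the chain.

Written out, the step is `O=[C:3]([CH:8]=[N+:5]=[N-:4])[CH2:6]Cc1ccc(C(F)(F)F)cc1>>[N:4]#[N:5].O=[C:3]=[CH:8][CH2:6]Cc1ccc(C(F)(F)F)cc1`.

As drawn, from left to right, this step is a Wolff rearrangement.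

Comparing the two sides, C6 has changed its partner: the C6-C3 bond breaks and the C6-C8 bond forms. The C8-N5 bond breaks as well, and N4 and N5 leave as a nitrogen molecule, with the N4-N5 bond rising from a double to a triple bond. The C3-C8 bond rises to a double bond, and C3 ends up with double bonds to its oxygen and to C8.

The saddle point of this step and the minima on both sides were optimised at B3LYP-D3(BJ)/def2-SVP in the gas phase. Every other level named below is a single point on those structures. Two questions stay open: how high is the barrier at each level, and what is the energy of the reaction?

The answer begins at the level of the optimisation. Energies are given in electronic energy at B3LYP-D3(BJ)/def2-SVP in the gas phase, unless something else is named, and a barrier is counted from the reactant at its lowest located minimum. The calculation finds a barrier in electronic energy above the reactant at its lowest located minimum at B3LYP-D3(BJ)/def2-SVP in the gas phase that comes to 43.6 kcal/mol. For the two sides of the step it has a reaction energy of -20.6 kcal/mol in electronic energy between the separate, relaxed molecules of the two sides at B3LYP-D3(BJ)/def2-SVP in the gas phase.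

What happens when only the basis set is exchanged, at B3LYP-D3(BJ)/6-31G(d)? This single point brings a barrier in electronic energy above the reactant at its lowest located minimum at B3LYP-D3(BJ)/6-31G(d)//B3LYP-D3(BJ)/def2-SVP in the gas phase that comes to 40.4 kcal/mol. For the two sides it brings a reaction energy of -22.0 kcal/mol in electronic energy between the separate, relaxed molecules of the two sides at B3LYP-D3(BJ)/6-31G(d)//B3LYP-D3(BJ)/def2-SVP in the gas phase. In electronic energy in the gas phase, the change from B3LYP-D3(BJ)/def2-SVP to B3LYP-D3(BJ)/6-31G(d)//B3LYP-D3(BJ)/def2-SVP lowers the barrier, counted from the reactant at its lowest located minimum, by 3.2 kcal/mol.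

Keeping the basis set of the optimisation, what does PBE0-D3(BJ)/def2-SVP give? Its single point yields a barrier in electronic energy above the reactant at its lowest located minimum at PBE0-D3(BJ)/def2-SVP//B3LYP-D3(BJ)/def2-SVP in the gas phase that comes to 48.6 kcal/mol. The two sides stand at a reaction energy of -17.3 kcal/mol in electronic energy between the separate, relaxed molecules of the two sides at PBE0-D3(BJ)/def2-SVP//B3LYP-D3(BJ)/def2-SVP in the gas phase. In electronic energy in the gas phase, the change from B3LYP-D3(BJ)/def2-SVP to PBE0-D3(BJ)/def2-SVP//B3LYP-D3(BJ)/def2-SVP raises the barrier, counted from the reactant at its lowest located minimum, by 5.0 kcal/mol.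

With functional and basis set both exchanged, what does ωB97X-D/6-311+G(d,p) give for this saddle point? Its single point yields a barrier in electronic energy above the reactant at its lowest located minimum at ωB97X-D/6-311+G(d,p)//B3LYP-D3(BJ)/def2-SVP in the gas phase that comes to 37.5 kcal/mol. The two sides stand at a reaction energy of -28.5 kcal/mol in electronic energy between the separate, relaxed molecules of the two sides at ωB97X-D/6-311+G(d,p)//B3LYP-D3(BJ)/def2-SVP in the gas phase. In electronic energy in the gas phase, the change from B3LYP-D3(BJ)/def2-SVP to ωB97X-D/6-311+G(d,p)//B3LYP-D3(BJ)/def2-SVP lowers the barrier, counted from the reactant at its lowest located minimum, by 6.2 kcal/mol.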